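Two bonds have to be made in `FC(F)(F)[C:4]#[N+:6][S-:8].CN(c1ccccc1)[C:3]#[N:9]>>CN(c1ccccc1)[c:3]1[s:8][n:6][c:4](C(F)(F)F)[n:9]1`: C4-N9 and S8-C3, and no link between two atoms has to be broken outright.

The step drawn here, read from left to right, is a 1,3-dipolar cycloaddition of a nitrile sulfide to a nitrile.

On the left stands the nitrile sulfide `FC(F)(F)[C:4]#[N+:6][S-:8]`, a chain of C4, N6 and S8. C4 is triply bonded to N6 and carries a trifluoromethyl group. N6 bears a formal positive charge, and S8, on a single bond to N6 at the end of the chain, bears a formal negative charge. The partner is the cyanamide `CN([C:3]#[N:9])c1ccccc1`. Its cyano group is C3 triply bonded to N9. C3 is attached to an amine nitrogen that carries a methyl group and a phenyl ring, and N9 has no substituent.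

On the right stands one neutral molecule, `CN(c1ccccc1)[c:3]1[n:9][c:4](C(F)(F)F)[n:6][s:8]1`, with a five-membered thiadiazole ring made of one sulfur, two nitrogens and two carbons. The ring runs S8, N6, C4, N9, C3 and back to S8. The sulfur end of the nitrile sulfide has met the carbon of the cyano group, and the carbon of the nitrile sulfide has met the cyano nitrogen. C4-N6 and N9-C3, drawn triple on the left, are ring bonds on the right, and the formal charges on N6 and S8 are gone. The amino group with its methyl and phenyl stands on C3, next to S8. The trifluoromethyl group stands on C4, between N6 and N9.

The energies are electronic, in the gas phase; the geometries come from B3LYP-D3(BJ)/def2-SVP and stay the same at both levels; by reaction energy is meant the difference between the separate, relaxed molecules of the two sides.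

For this step the calculation gives a reaction energy of -59.5 kcal/mol at B3LYP/def2-SVP and of -67.2 kcal/mol at B3LYP-D3(BJ)/def2-SVP, a shift of -7.7 kcal/mol.

Over 61 counted steps of this class, the same change of level shifts the reaction energy by -7.0 kcal/mol in the median, by -7.8 kcal/mol to -5.9 kcal/mol in eight of ten; this step, one of those counted, lies inside that span.

As to a further step of the class, the class's rule gives its reaction energy at B3LYP-D3(BJ)/def2-SVP as the one at B3LYP/def2-SVP less 7.0 kcal/mol, usually to within 1.1 kcal/mol, as far as that span reaches from the median; such a margin covers the move from one level to the other and says nothing of the error left at the second.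

Worked on this step, -59.5 kcal/mol less 7.0 kcal/mol makes -66.5 kcal/mol; the value computed at B3LYP-D3(BJ)/def2-SVP is -67.2 kcal/mol; the difference, 0.7 kcal/mol, is inside the margin.

How often such an estimate holds was counted on some computed cases of the class; for further cases it may hold less often.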